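Let us put the step on the board: `[CH2:5]=[CH:6][O-:10].CO[C:3]([C:7](F)=[CH2:9])=[O:1]>>CO/[C:3](=[C:7](\F)[CH2:9][CH2:5][CH:6]=[O:10])[O-:1]`. One bond has to be made, C5-C9, between the methylene end of `[CH2:5]=[CH:6][O-:10]` and the methylene end of `[CH2:9]=[C:7](F)[C:3](=[O:1])OC`. No bond is drawn as breaking outright, yet the drawing shifts other bonds too. C5-C6 drops to a single bond and C6-O10 rises to a double bond. On the other partner, C9-C7 drops to a single bond, C7-C3 rises to a double bond and C3-O1 drops to a single bond. The formal negative charge starts on O10 and ends on O1. The fluorine stays on C7 and the methoxy group stays on C3.

As drawn, from left to right, this step is a Michael addition of an enolate or phenolate through carbon.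

What do we want to know? How high is the barrier of this step, and which number do we mean when we say "the barrier"? In which kind of energy, and counted from where?

Let us fix a convention before we write any height down: energies are given in electronic energy at ωB97M-V/def2-TZVP//B3LYP-D3(BJ)/ma-def2-SVP (with p functions on hydrogen) in a conductor-like polarizable continuum model of dimethyl sulfoxide, unless something else is named, and a barrier is counted from the separated molecules; the geometries were optimised in that medium too. Our first entry for the saddle point is a barrier in electronic energy above the separated molecules at ωB97M-V/def2-TZVP//B3LYP-D3(BJ)/ma-def2-SVP (with p functions on hydrogen) in a conductor-like polarizable continuum model of dimethyl sulfoxide that comes to 8.7 kcal/mol. Now we go through the kinds of energy, one line each. The next line carries a barrier in electronic energy with zero-point energy above the separated molecules at ωB97M-V/def2-TZVP//B3LYP-D3(BJ)/ma-def2-SVP (with p functions on hydrogen) in a conductor-like polarizable continuum model of dimethyl sulfoxide that comes to 9.7 kcal/mol. Under it we write a barrier in enthalpy above the separated molecules at ωB97M-V/def2-TZVP//B3LYP-D3(BJ)/ma-def2-SVP (with p functions on hydrogen) in a conductor-like polarizable continuum model of dimethyl sulfoxide that comes to 9.4 kcal/mol. Then comes a barrier in free energy (harmonic, 1 atm) above the separated molecules at ωB97M-V/def2-TZVP//B3LYP-D3(BJ)/ma-def2-SVP (with p functions on hydrogen) in a conductor-like polarizable continuum model of dimethyl sulfoxide that comes to 20.3 kcal/mol.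

The treatment after Grimme gives each vibration an entropy between that of a harmonic oscillator and that of a free rotor, the softer vibration lying closer to the rotor, while zero-point energy and enthalpy stay harmonic. With that treatment our line is a barrier in free energy (low modes after Grimme, 1 atm) above the separated molecules at ωB97M-V/def2-TZVP//B3LYP-D3(BJ)/ma-def2-SVP (with p functions on hydrogen) in a conductor-like polarizable continuum model of dimethyl sulfoxide that comes to 21.3 kcal/mol.

One more column remains on the board, the standard state. Its harmonic entry is a barrier in free energy (harmonic, 1 M) above the separated molecules at ωB97M-V/def2-TZVP//B3LYP-D3(BJ)/ma-def2-SVP (with p functions on hydrogen) in a conductor-like polarizable continuum model of dimethyl sulfoxide that comes to 18.4 kcal/mol. Beside it goes a barrier in free energy (low modes after Grimme, 1 M) above the separated molecules at ωB97M-V/def2-TZVP//B3LYP-D3(BJ)/ma-def2-SVP (with p functions on hydrogen) in a conductor-like polarizable continuum model of dimethyl sulfoxide that comes to 19.4 kcal/mol.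

So far every line counts from the separated molecules. The two partners can also meet in a complex, and that complex is a second place to start. From there, the saddle point stands at a barrier in electronic energy above the complex of the two partners at ωB97M-V/def2-TZVP//B3LYP-D3(BJ)/ma-def2-SVP (with p functions on hydrogen) in a conductor-like polarizable continuum model of dimethyl sulfoxide that comes to 11.9 kcal/mol. Beside it we write a barrier in free energy (low modes after Grimme, 1 atm) above the complex of the two partners at ωB97M-V/def2-TZVP//B3LYP-D3(BJ)/ma-def2-SVP (with p functions on hydrogen) in a conductor-like polarizable continuum model of dimethyl sulfoxide that comes to 13.5 kcal/mol.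

How far apart do the two zeros lie? Counted from the complex of the two partners the barrier in electronic energy at B3LYP-D3(BJ)/ma-def2-SVP (with p functions on hydrogen) in a conductor-like polarizable continuum model of dimethyl sulfoxide is 2.5 kcal/mol higher than counted from the separated molecules. Keep basis-set superposition in mind: with a double-zeta basis, partners that sit close use each other's basis functions, so the complex and the saddle point both come out a few kcal/mol too low relative to the separated molecules.

Where does the step lead, with the charge now on O1 in `CO/C([O-])=C(\F)CCC=O`? The step comes with a reaction energy in electronic energy between the minima at the two ends of the path at B3LYP-D3(BJ)/ma-def2-SVP (with p functions on hydrogen) in a conductor-like polarizable continuum model of dimethyl sulfoxide that comes to -10.1 kcal/mol. It also comes with a reaction energy in electronic energy between the minima at the two ends of the path at ωB97M-V/def2-TZVP//B3LYP-D3(BJ)/ma-def2-SVP (with p functions on hydrogen) in a conductor-like polarizable continuum model of dimethyl sulfoxide that comes to -9.0 kcal/mol.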